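`C/[N:3]=[N+:8](\C)[N-:5]C(=O)C(F)(F)F.CC[C:1]#[C:7]C`

Start with the ring of five reacting atoms at the saddle point: N3, N8, N5, C1 and C7. Which molecules do they come from? Here they are, as drawn: `C/[N:3]=[N+:8](\C)[N-:5]C(=O)C(F)(F)F.CC[C:1]#[C:7]C>>CC[C:1]1=[C:7](C)[N:3](C)[N:8](C)[N:5]1C(=O)C(F)(F)F`.

As drawn, from left to right, this step is a 1,3-dipolar cycloaddition of an azimine to an alkyne.

You have two molecules on the left. One, `C/[N:3]=[N+:8](\C)[N-:5]C(=O)C(F)(F)F`, is an open chain of three nitrogens, N3, N8 and N5. N3 bears a methyl group and is joined to N8 by a double bond. N8, the middle nitrogen, bears another methyl group and a formal positive charge, and a single bond joins it to N5. N5 bears the formal negative charge and a carbonyl group, and the carbon of that carbonyl carries a trifluoromethyl group. The other molecule, `C[C:7]#[C:1]CC`, is an alkyne: C7 and C1 share the triple bond, C7 bears a methyl group and C1 an ethyl group. None of the five reacting atoms bears a hydrogen.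

Which atoms link up? As drawn, N3 bonds to C7, the carbon with the methyl group, and N5 bonds to C1, the carbon with the ethyl group. So two bonds form, N3-C7 and N5-C1, and no bond breaks. What becomes of the multiple bonds? N3-N8 drops to a single bond, and C7-C1, a triple bond on the left, is a double bond on the right.

The product, `CC[C:1]1=[C:7](C)[N:3](C)[N:8](C)[N:5]1C(=O)C(F)(F)F`, holds a new neutral ring of five, three nitrogens in a row closed by two carbons, with C7-C1 as its double bond. N3 now has three single bonds, to its methyl group, to N8 and to C7, and the formal charges are gone.

B3LYP-D3(BJ)/def2-SVP for energies, geometries and harmonic frequencies alike, ideal gases at 298.15 K and 1 atm each; in this class two molecules meet at the saddle point, and barriers count from the separated molecules. From electronic to Gibbs free energy a barrier adds three changes: zero-point energy, thermal enthalpy, and entropy times minus the temperature. The barrier goes from 6.8 kcal/mol in electronic energy to 22.9 kcal/mol in free energy: by +16.1 kcal/mol. By itself the entropy term is +15.7 kcal/mol: two molecules that moved freely are one unit at the saddle point, and that motion is now vibration. Four in five of 338 counted reactions of the class show a correction from +12.1 kcal/mol to +14.7 kcal/mol, median +13.7 kcal/mol; here it lies over that range. Among these reactions a correction of +13.7 kcal/mol brought the electronic barrier to the one in free energy, within a margin of 1.6 kcal/mol, in at least four cases in five. This reaction's own sum, 20.5 kcal/mol, misses the computed 22.9 kcal/mol by 2.4 kcal/mol: outside the margin.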